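A dimethylamino group and a hydroxyl group share one ring carbon, and a carbonyl group sits on the next ring carbon, across the ring oxygen: `C[N:7](C)[C:1]1(O)N=N[C:8](=O)[O:4]1>>C[N:7](C)[C:8](=O)/N=N\[C:1](O)=[O:4]`. This step is classed by the bonds that change in it: a carbon-nitrogen bond forms, a carbon-nitrogen bond breaks, a carbon-oxygen bond breaks and a carbon-oxygen single bond becomes a double bond; the other members are steps that start from one molecule, taken from two public data sets and computed anew, that share this pattern. In the steps of one class the same bonds change and the same ones share an atom; the members have at most 10 non-hydrogen atoms.

The reactant is a five-membered ring: C1, O4, C8 and two nitrogens joined to each other by a double bond. C1 has four single bonds, to N7, to the hydroxyl oxygen, to O4 and to one ring nitrogen. C8 has a double bond to its carbonyl oxygen and single bonds to O4 and to the other ring nitrogen. O4 is the ring oxygen, with a single bond to each of the two carbons. N7 carries its two methyl groups and is bonded to C1 alone among the ring atoms, with C1 and O4 lying between it and C8.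

Four bonds change. N7-C8 forms, a new bond between atoms that are not neighbours in the reactant. C8-O4 breaks and the ring opens. N7-C1 breaks, and C1-O4 rises to a double bond. At the saddle point the reacting atoms N7, C1, O4 and C8 form a ring of four atoms. The product is an open chain with the two nitrogens between C8 and C1: C8 now bears N7 with its methyl groups beside its carbonyl oxygen, an amide carbon, and C1 bears its hydroxyl group and O4 as a carboxylic acid carbon.

Gas phase, electronic energies, barriers from the minimum at the reactant end of the path; the geometries come from B3LYP-D3(BJ)/def2-SVP. +1.3 kcal/mol: by so much this step's barrier moves from B3LYP-D3(BJ)/def2-SVP, 41.6 kcal/mol, to ωB97M-V/def2-TZVP, 42.9 kcal/mol. The 128 steps of its class computed alike show +1.0 kcal/mol in the median for that change, eight of ten between -1.4 kcal/mol and +4.9 kcal/mol: this step lies inside that span. The class's median move, +1.0 kcal/mol, is smaller than the allowance, so it is the allowance that counts; for a next step computed alike expect the barrier at ωB97M-V/def2-TZVP within 3.9 kcal/mol of its barrier at B3LYP-D3(BJ)/def2-SVP plus the class's median: it held in eight of ten or more of these steps. This step's own barriers, 41.6 kcal/mol at B3LYP-D3(BJ)/def2-SVP and 42.9 kcal/mol at ωB97M-V/def2-TZVP, differ by 1.3 kcal/mol; the sum with the median, 42.6 kcal/mol, is 0.3 kcal/mol off, within the allowance. The 128 steps counted include this step.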